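Two bonds have to be made in `FC(F)(F)/[CH:6]=[CH:1]/COC/[CH:9]=[CH:7]/[C:4](Cl)=[CH2:5]>>FC(F)(F)[C@H:6]1[CH2:5][C:4](Cl)=[CH:7][C@H:9]2COC[C@@H:1]21`: C5-C6 and C9-C1, and none of the drawn bonds breaks. C6-C1, C5-C4 and C7-C9 each drop to a single bond, and C4-C7 rises to a double bond. The step drawn here, read from left to right, is an intramolecular Diels-Alder reaction. The four-carbon diene runs C5, C4, C7, C9, with C5 as its methylene end, and the double bond between C6 and C1 is its partner. The chlorine stays on C4 and the trifluoromethyl group stays on C6 from left to right. A chain of methylene, oxygen and methylene ties C1 to C9, and both carbon-oxygen bonds of that chain stay as drawn. The product holds a six-membered carbocycle fused to a five-membered ring that contains the ether oxygen. C1 and C9 are the two ring-fusion carbons, and the double bond left in the carbocycle carries the chlorine on C4. The product has three stereocentres: C6, C9 and C1. At the saddle point the ring fusion is trans: the two atoms on C9 and C1 that lie in neither ring are on opposite sides of the C9-C1 bond.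

To follow the step from the reactant end, two things are needed, an energy scale and a measure of bond order. Here the level is B3LYP-D3(BJ)/def2-SVP in the gas phase, energies are told in electronic energy and a barrier is measured from the minimum at the reactant end of the path, save where something else is named. The bond orders are of Wiberg's kind, in the IAO basis. The atoms to look at are C5 and C6 at one end of the diene and C9 and C1 at the other: once 23% of the stretch of the path in which the bonds change lies behind, the electronic energy at B3LYP-D3(BJ)/def2-SVP in the gas phase has come to 15.0 kcal/mol above the minimum at the reactant end of the path; C5-C6 measures 2.62 Å (bond order 0.11), C9-C1 measures 2.42 Å (0.13). Where does the transition state lie? The transition state comes at 46% of the stretch of the path in which the bonds change. How high is the barrier? The calculation gives a barrier of 18.7 kcal/mol in electronic energy above the minimum at the reactant end of the path at B3LYP-D3(BJ)/def2-SVP in the gas phase. Beside it stands a barrier of 23.3 kcal/mol in electronic energy above the minimum at the reactant end of the path at ωB97M-V/def2-TZVP//B3LYP-D3(BJ)/def2-SVP in the gas phase. How far have the bond changes come at that saddle point? Judged by how far the bond changes have come at the transition state, 33% on average (under 40% early, over 60% late), the transition state is early; the per cent of the stretch says where it lies on the way, which is another measure. The path has a single stage. On the descent, C5-C6 and C9-C1 are again the bonds to read: once 77% of the stretch of the path in which the bonds change lies behind, the electronic energy at B3LYP-D3(BJ)/def2-SVP in the gas phase has come to 1.5 kcal/mol above the minimum at the reactant end of the path; C5-C6 measures 2.00 Å (bond order 0.77), C9-C1 measures 1.81 Å (0.79). The path goes on beyond the point at 77% of that stretch: the energy there is still 40.9 kcal/mol above the minimum at the product end of the path. The step comes with a -39.4 kcal/mol reaction energy in electronic energy between the minima at the two ends of the path at B3LYP-D3(BJ)/def2-SVP in the gas phase.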